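Read the groups first in `O=C(c1ccc(Cl)c(N(C[CH:9]=[CH2:8])C([C@](C(F)(F)F)(O)C)=O)[c:7]1)N1CCCCC1>>Clc1ccc(C(N2CCCCC2)=O)[c:7]2c1N(C[CH:9][CH2:8]2)C(=O)[C@](C)(C(F)(F)F)O`. C7 carries the open valence of the arene ring. One ring neighbour of C7 bears the amide nitrogen, and the other bears the piperidine amide carbonyl. C9 and C8 are the alkene of the allyl group on that nitrogen, with C8 as its terminal methylene end. The chlorine stands on the ring on the other side of the nitrogen-bearing carbon. C8-C7 forms, and C8-C9 falls to a single bond, which leaves the open valence on C9. As drawn, the step is an attack of an aryl radical on an allyl group that closes a six-membered ring.

The forecaster reasoned that aryl radicals should be very reactive and that a new sigma bond in place of a pi bond should release much energy. The forecaster expected an early transition state with a long forming bond. The forecaster argued that addition to a terminal carbon should be easy in itself. It reasoned that the short tether would add a cost. The forecaster judged that the amide would have to twist for the alkene to reach the radical orbital. It expected the lost rotational freedom of the allyl chain to add to the free energy. The forecaster concluded that these costs should lift the barrier above that of an intermolecular addition.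

For the forming bond, the optimised structures show C8-C7 at 2.33 Å at the saddle and C8-C7 measuring 1.51 Å at the path's end. The blind guess of 2.27 Å for C8-C7 in the transition structure is 0.06 Å shorter than the calculated value. For the alkene, the computed structures have a C8-C9 separation of 1.32 Å at the path's reactant end, C8-C9 measuring 1.35 Å at the saddle point and C8-C9 measuring 1.49 Å in the path's last minimum.

Now the energies. OrbMol v2 (a neural network potential) supplied both energies and geometries. Throughout, barriers start from the reactant-side minimum, as gas-phase free energy (low modes after Grimme, 298 K, 1 atm). The calculation returns a barrier that comes to 6.4 kcal/mol. The blind forecast of 9.0 kcal/mol for the barrier lies 2.6 kcal/mol over the calculated value. The balance of the whole step is a reaction energy that comes to -34.8 kcal/mol from start to end of the path. The path was followed from one starting conformer. The potential approximates ωB97M-V with def2-TZVPD.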